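The bonds to make are the ones drawn in `C[N+:4](=[CH2:5])[CH2-:7].C[C:9]#[C:1]c1c(F)c(F)c(F)c(F)c1F>>C[N:4]1[CH2:5][C:9](C)=[C:1](c2c(F)c(F)c(F)c(F)c2F)[CH2:7]1`: C5-C9 and C7-C1 form, and a five-membered ring holding N4 closes. C5-N4 drops to a single bond, and C9-C1, drawn as a triple bond on the left, stands as the ring double bond on the right.

That drawing has the pentafluorophenyl group on C1, from the alkyne `C[C:9]#[C:1]c1c(F)c(F)c(F)c(F)c1F`. Swap in `C[C:9]#[C:1]CC(=O)OC` and the (methoxycarbonyl)methyl group takes its place. The other partner, `[CH2:5]=[N+:4]([CH2-:7])C`, stays as it is, and the methyl group on C9 stays too. The varied group sits directly on a reacting atom: C1 is the carbon that gains the new bond C7-C1. It is joined through a ring carbon in one member and through a methylene carbon in the other, with the ester one methylene away from C1. N4, C5 and C7 belong to the other partner and carry no part of the change.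

As a synthetic chemist, I want three things from this pair. How high is the barrier with each group? Does C7-C1, the bond at the changed carbon, keep pace with C5-C9? What charge sits on the alkyne carbons as the partners meet?

Start with the barrier. For the energies here, the level is ωB97M-V/def2-TZVP//B3LYP-D3(BJ)/def2-SVP in the gas phase, the energies are given in electronic energy and a barrier is counted from the complex of the two partners, unless something else is named. With the group on C1 swapped, from the pentafluorophenyl member to the (methoxycarbonyl)methyl member the barrier in electronic energy above the complex of the two partners at ωB97M-V/def2-TZVP//B3LYP-D3(BJ)/def2-SVP in the gas phase goes up by 2.2 kcal/mol, from 3.8 kcal/mol to 6.0 kcal/mol.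

Now for the transition states themselves, where charges are IAO charges and bond orders are Wiberg bond orders in the IAO basis, at B3LYP-D3(BJ)/def2-SVP. In each, the reacting atoms form a ring of five atoms, and the transition state is early in both members.

Next comes the bond at the changed carbon and its partner. C5-C9 and C7-C1 are about equally far along at the transition state of the (methoxycarbonyl)methyl member. On how evenly the two bonds change across the pair, the synchronicity at the transition state of the (methoxycarbonyl)methyl member, 0.98, is larger than that at the transition state of the pentafluorophenyl member, 0.76. Side by side, the two members are about the same in the mean share of their change in bond order that the two forming bonds have made, the charge on C5 and the charge on C1, all at the transition state.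

C7 is drawn with the minus charge in the starting partner. The calculation has C7 with a charge of -0.30 e at the transition state of the pentafluorophenyl member, against C7 with a charge of -0.32 e at the transition state of the (methoxycarbonyl)methyl member.

The step ends in the rings `CC1=C(c2c(F)c(F)c(F)c(F)c2F)CN(C)C1` and `COC(=O)CC1=C(C)CN(C)C1`, and the reaction energy in electronic energy between the minima at the two ends of the path at ωB97M-V/def2-TZVP//B3LYP-D3(BJ)/def2-SVP in the gas phase for the pentafluorophenyl member, -81.5 kcal/mol, and that for the (methoxycarbonyl)methyl member, -81.5 kcal/mol, are about the same.

Then there is C9, the carbon with the methyl group, joined directly to the changed carbon. On this atom, the charge on C9 at the transition state of the (methoxycarbonyl)methyl member, -0.07 e, is more negative than that at the transition state of the pentafluorophenyl member, -0.02 e.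

Does the charge on C9 at the transition state go along with the barrier in this pair?

In this pair the lower barrier in electronic energy above the complex of the two partners at ωB97M-V/def2-TZVP//B3LYP-D3(BJ)/def2-SVP in the gas phase goes with the less negative charge on C9 at the transition state.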